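`COC(=O)[C:8]([C:2](CC#N)=[CH2:6])=[N+:7]=[N-:4]`

The bonds at stake are C6-N4, C2-C8, C6-C2, C8-N7 and N7-N4, in the reaction `COC(=O)[C:8]([C:2](CC#N)=[CH2:6])=[N+:7]=[N-:4]>>COC(=O)[C:8]1=[C:2](CC#N)[CH2:6][N:4]=[N:7]1`. C6-N4 forms, and it is the one new bond of the step. C2-C8 rises to a double bond. C6-C2 drops to a single bond, and so does C8-N7. N7-N4 is drawn as a double bond on both sides. In the reactant, C8 carries the methyl ester group, the diazo group through N7, and C2. The terminal nitrogen of the diazo group is N4, and as drawn N7 bears a formal positive charge and N4 a formal negative one. C2 carries the cyanomethyl group and is doubly bonded to C6, a methylene end. The atoms N4, N7, C8, C2 and C6 thus make an open chain of five, with N4 and C6 as its two ends. Joining those two ends is the whole change in connectivity: no atom leaves, none is added, and reactant and product are isomers. N7 stays bonded to C8 and to N4, so the atoms keep their sequence along the chain. C2 is a doubly bonded carbon on both sides of the arrow, with its partner exchanged from C6 to C8. The product carries a five-membered ring of three carbons and two nitrogens, and it is drawn with no formal charges. The ester group stays on C8 and the cyanomethyl group on C2, the cyano group passes through untouched, and the methylene end keeps both hydrogens. What remains open is the height of the saddle point between the chain and the ring. Each number in a solvent rests on single points at the gas-phase geometries, in electronic energy at B3LYP-D3(BJ)/def2-SVP, and is set against the gas phase; the barrier is counted from the minimum at the reactant end of the path; up to 0.5 kcal/mol counts as about the same. For the closure of C6-N4, the calculation gives a barrier of 27.6 kcal/mol in the gas phase. For acetonitrile, the conductor-like model lowers the barrier by 0.8 kcal/mol; SMD lowers it by 1.6 kcal/mol. For toluene, the conductor-like model lowers the barrier by 0.4 kcal/mol; SMD lowers it by 0.8 kcal/mol: the first counts as about the same as in the gas phase. In the conductor-like model the barrier comes out about the same in acetonitrile and in toluene: 0.4 kcal/mol apart. The charges are IAO charges. The labelled atoms are the diazo nitrogens N7 and N4, the ester-bearing carbon C8, the cyanomethyl-bearing carbon C2 and the methylene carbon C6; at them C6-N4 forms, C2-C8 rises to a double bond, C6-C2 and C8-N7 drop to single bonds, and N7-N4 is drawn double on both sides. At the transition state the labelled atoms bear 0.21 e less charge, signs aside, than at the reactant end of the path. Take 100 steps computed alike whose labelled atoms bear over 0.10 e less charge, signs aside, at the transition state: acetonitrile in the conductor-like model lowers the barrier in 31 of them, leaves it about the same in 36 and raises it in 33; this step is among the 31 with the lower barrier; in SMD acetonitrile lowers this step's barrier.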